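`Clc1ccccc1[C:9]1=[C:2](Cl)[C:7](=[O:8])[C:6](=[O:10])[O:4]1>>[O+:10]#[C-:6].Clc1ccccc1[C:9](=[O:4])[C:2](Cl)=[C:7]=[O:8]`

`CC(=O)c1ccc([C:9]2=[C:2](Cl)[C:7](=[O:8])[C:6](=[O:10])[O:4]2)cc1>>CC(=O)c1ccc([C:9]([C:2](Cl)=[C:7]=[O:8])=[O:4])cc1.[C-:6]#[O+:10]`

One class holds both reactions shown: taken from left to right as drawn, either one is a loss of carbon monoxide from a furan-2,3-dione to an alpha-oxoketene.

The 2-chlorophenyl member and the 4-acetylphenyl member differ in one group, the aryl group bonded to C9: a 2-chlorophenyl group in the one, a 4-acetylphenyl group in the other. On the left-hand side of each reaction stands one molecule, a five-membered ring of O4, C6, C7, C2 and C9, with a chlorine on C2, the carbonyl oxygen O8 on C7 and the carbonyl oxygen O10 on C6. On the right-hand side stand two molecules: carbon monoxide, made up of C6 and O10, and an open-chain alpha-oxoketene, in which O4 is a carbonyl oxygen on C9 and C2 joins C9 to the ketene carbon C7.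

The bond changes are the same in both members. O4-C6 breaks and C6-C7 breaks, so the ring is open on the right-hand side and C6 stands apart with O10. The right-hand side has a double bond O4-C9 and a double bond C2-C7, both drawn single on the left-hand side, and a triple bond C6-O10, drawn double there. C2-C9 drops to a single bond.

On each side the changed group sits on C9, itself an atom whose bonds change. Within that group, the chlorine stands on the benzene ring carbon next to the one bonded to C9, and the acetyl group stands on the ring carbon opposite that one; both lie further off from the bonds that change.

The reaction energies compared are electronic ones, for the gas phase; one definition serves both members: right-hand side less left-hand side, taken between the separate, relaxed molecules of the two sides; the four numbers rest on the structures optimised at B3LYP-D3(BJ)/def2-SVP; lower means more negative or less positive, and a lower member is named only where the two differ by more than 1.0 kcal/mol. At B3LYP-D3(BJ)/def2-SVP the 2-chlorophenyl member shows a reaction energy of 25.8 kcal/mol, the 4-acetylphenyl member one of 28.8 kcal/mol, so that the 2-chlorophenyl member lies 3.0 kcal/mol lower. The 2-chlorophenyl member's reaction energy at B3LYP-D3(BJ)/def2-TZVP amounts to 19.3 kcal/mol, the 4-acetylphenyl member's to 22.2 kcal/mol; the difference comes to 2.9 kcal/mol, and the lower value belongs to the 2-chlorophenyl member. On paper, the 4-acetylphenyl member's reaction forwards and the 2-chlorophenyl member's backwards add up to an exchange, whose energy is the 4-acetylphenyl member's reaction energy less the 2-chlorophenyl member's. From B3LYP-D3(BJ)/def2-SVP to B3LYP-D3(BJ)/def2-TZVP, -6.5 kcal/mol is the shift of the 2-chlorophenyl member's reaction energy and -6.6 kcal/mol that of the 4-acetylphenyl member's; with its sign, the difference is +3.0 kcal/mol before and +2.9 kcal/mol after the change, 0.1 kcal/mol apart. Within the class (345 counted pairs from 238 reactions), 0.3 kcal/mol is the median size of a difference's change, 6.5 kcal/mol that of a reaction energy's shift; in eight pairs out of ten the change is 0.7 kcal/mol or less; a lower member is named at B3LYP-D3(BJ)/def2-SVP in 200 pairs; at B3LYP-D3(BJ)/def2-TZVP that member stays lower in 190, gives way in none, and the call is too close in 10; this pair was itself counted. For one more pair from the class, the difference at B3LYP-D3(BJ)/def2-SVP serves as the estimate at B3LYP-D3(BJ)/def2-TZVP, to within 0.7 kcal/mol eight times out of ten; the ranking is kept in 190 of 200 ranked pairs; single reaction energies are shifted at least twice as much, 6.5 kcal/mol against 0.3 kcal/mol in the median; agreement between the two settings is counted; the accuracy of either level is a separate matter. Held against that rule, this pair's difference changes by 0.1 kcal/mol, within the rule's 0.7 kcal/mol; and the 2-chlorophenyl member keeps the lower reaction energy from B3LYP-D3(BJ)/def2-SVP to B3LYP-D3(BJ)/def2-TZVP.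

How often such an estimate holds was counted on some computed cases of the class; for further cases it may hold less often.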